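Follow the step `O=[N+]([O-])c1cccc(C[C:6][F:3])c1.CC[SiH3:4]>>CC[SiH2:4][C@@H:6](Cc1cccc([N+](=O)[O-])c1)[F:3]` along its path from the reactant end to the product end, and state where its transition state lies and how high its barrier is.

The bonds to be made are C6-Si4 and C6-H4, and the bond to be broken is Si4-H4. Both new bonds end at C6, and H4 and Si4 start out joined to each other. In `O=[N+]([O-])c1cccc(C[C:6][F:3])c1`, C6 carries F3 and a methylene group and has two bonds in all as drawn. That methylene group links C6 to a benzene ring, and the ring bears a nitro group in the meta position. In `CC[SiH3:4]`, Si4 carries an ethyl group and three hydrogens, and H4 is one of those three. In the product `CC[SiH2:4][C@H:6]([F:3])Cc1cccc([N+](=O)[O-])c1`, C6 carries four groups: Si4, the former H4, F3 and the methylene group. C6 is a stereocentre there as drawn, and Si4 keeps its ethyl group and two hydrogens. F3 stays on C6 from left to right. The bonds of the ring and of the nitro group stand outside the list of bonds drawn as changing.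

The step drawn here, read from left to right, is an insertion of a singlet carbene into the Si-H bond of a hydrosilane.

For the energies of this answer, what follows is electronic energy at B3LYP-D3(BJ)/def2-SVP in the gas phase, with each barrier counted from the complex of the two partners, wherever nothing else is named. For the changing bonds, bond orders are Wiberg bond orders in the IAO basis.

The path is now read from the reactant end towards the product end. Where does the transition state lie? The transition state lies at 36% of the stretch of the path in which the bonds change. The atoms to watch are C6, Si4 and H4. Once 36% of the stretch of the path in which the bonds change lies behind, the electronic energy at B3LYP-D3(BJ)/def2-SVP in the gas phase has come to 1.2 kcal/mol above the complex of the two partners; C6-Si4 measures 2.50 Å (bond order 0.25), C6-H4 measures 1.94 Å (0.18), Si4-H4 measures 1.53 Å (0.76).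

How high is the barrier of the step? The step has a 1.2 kcal/mol barrier in electronic energy above the complex of the two partners at B3LYP-D3(BJ)/def2-SVP in the gas phase. Beside it stands a 1.9 kcal/mol barrier in electronic energy above the complex of the two partners at ωB97M-V/def2-TZVP//B3LYP-D3(BJ)/def2-SVP in the gas phase.

How far have the bond changes come at the transition state? Judged by how far the bond changes have come at the transition state, 20% on average (under 40% early, over 60% late), the transition state is early; the per cent of the stretch says where it lies on the way, which is another measure. The path runs in two stages through a single transition state, with no minimum between them.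

The bonds to read next are again C6-Si4, C6-H4 and Si4-H4. Once 75% of the stretch of the path in which the bonds change lies behind, the electronic energy at B3LYP-D3(BJ)/def2-SVP in the gas phase has come to 11.8 kcal/mol below the complex of the two partners; C6-Si4 measures 2.14 Å (bond order 0.62), C6-H4 measures 1.28 Å (0.72), Si4-H4 measures 1.77 Å (0.22). The point at 75% of that stretch is not the path's end: its energy stands 66.6 kcal/mol above the minimum at the product end of the path. The calculation finds a reaction energy that comes to -78.4 kcal/mol in electronic energy between the minima at the two ends of the path at B3LYP-D3(BJ)/def2-SVP in the gas phase.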